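`C=C[N:3]=[N+:9]=[N-:8].c1coc([C:1]#[CH:5])n1>>C=C[n:3]1[n:9][n:8][c:1](-c2ncco2)[cH:5]1`

`C=C[N:3]=[N+:9]=[N-:8].Brc1ccc([C:1]#[CH:5])cc1>>C=C[n:3]1[n:9][n:8][c:1](-c2ccc(Br)cc2)[cH:5]1`

As drawn, from left to right, either reaction is a 1,3-dipolar cycloaddition of an azide to an alkyne.

The single change between the two structures is the group on C1 of the alkyne: an oxazol-2-yl group in the oxazol-2-yl member, a 4-bromophenyl group in the 4-bromophenyl member. That group is a ring bonded through one of its carbons directly to C1, an atom that gains a bond. In the oxazol-2-yl member the ring has five atoms, and the carbon bonded to C1 stands between its oxygen and its nitrogen. In the 4-bromophenyl member the ring has six carbons, and the bromine stands on the carbon para to the one bonded to C1. The other partner is the same in both members: vinyl azide, a chain N3, N9, N8 with the vinyl group on N3 and N8 at the free end. The alkyne carbon C5 is the terminal one and bears hydrogen. Two bonds form in each reaction, N3-C5 and N8-C1, and the drawing marks none as breaking. C5-C1 is a triple bond in the alkyne and a ring bond in the product, and N9-N8 likewise becomes a ring bond. Each product is a triazole, a ring of the five atoms N3, N9, N8, C1 and C5, with the vinyl group on N3 and the varied group on C1.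

One set of geometries, from B3LYP-D3(BJ)/def2-SVP, serves both levels; electronic energy and the gas phase apply to every barrier here; a gap is called only where it is larger than 1.0 kcal/mol; the zero of both barriers is the separated molecules. At B3LYP/def2-SVP the barrier is 19.1 kcal/mol for the oxazol-2-yl member and 20.4 kcal/mol for the 4-bromophenyl member, a gap of 1.3 kcal/mol with the oxazol-2-yl member as the lower. For the oxazol-2-yl member the barrier at B3LYP-D3(BJ)/def2-SVP is 14.4 kcal/mol, for the 4-bromophenyl member it is 15.2 kcal/mol, a gap of 0.8 kcal/mol: too close to call. From B3LYP/def2-SVP to B3LYP-D3(BJ)/def2-SVP the oxazol-2-yl member's barrier moves by -4.7 kcal/mol and the 4-bromophenyl member's by -5.2 kcal/mol; the gap, the 4-bromophenyl member's barrier less the oxazol-2-yl member's, goes from +1.3 kcal/mol to +0.8 kcal/mol: a move of 0.5 kcal/mol. For the 420 pairs counted in this class, which 327 reactions make up, the same change of level moves a barrier by 6.4 kcal/mol in the median and a pair's gap by 0.6 kcal/mol, sizes without sign; eight of ten gaps move by 1.4 kcal/mol or less; where the gap is called at B3LYP/def2-SVP, in 213 pairs, the order holds at B3LYP-D3(BJ)/def2-SVP in 163, turns in 7 and is too close to call in 43; this pair is one of those counted. For a further pair of this class, the gap at B3LYP-D3(BJ)/def2-SVP is estimated as the gap at B3LYP/def2-SVP, plus or minus 1.4 kcal/mol in eight cases of ten; a barrier by itself moves by 6.4 kcal/mol in the median, at least twice as far as a gap (0.6 kcal/mol); how true either level is lies outside these numbers. The gap of this pair moves by 0.5 kcal/mol, which lies within the 1.4 kcal/mol that covers eight cases of ten; the order of the two is called at B3LYP/def2-SVP and too close to call at B3LYP-D3(BJ)/def2-SVP.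

How often such an estimate holds was counted on some computed cases of the class; for further cases it may hold less often.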